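In the reaction `CCC[C@:5]12[CH:11]=[CH:4][C@H:1]([CH2:2][CH2:7]1)[C:10](C#N)=[C:6]2C#N>>CCC[c:5]1[cH:11][cH:4][cH:1][c:10](C#N)[c:6]1C#N.[CH2:2]=[CH2:7]`, the molecule on the left carries a propyl chain on bridgehead C5, one hydrogen on bridgehead C1, and a cyano group on each of C6 and C10. The step drawn here, read from left to right, is a retro-Diels-Alder loss of an alkene from a bicyclooctadiene to an arene. Three bridges run between C5 and C1 in the starting material. One bridge is the pair C11 and C4, joined by a double bond and carrying one hydrogen each, with C11 bonded to C5 and C4 bonded to C1. Another is the pair C6 and C10, also joined by a double bond, with C6 bonded to C5 and C10 bonded to C1. The third is the saturated pair C7 and C2, two methylene carbons, with C7 bonded to C5 and C2 bonded to C1. The two bonds that break are C5-C7 and C1-C2. C2-C7 rises to a double bond, and this pair leaves as ethene, the small product, with only hydrogens on its carbons. The other product is a benzene ring made of C5, C11, C4, C1, C10 and C6. C5-C11, C5-C6, C4-C1 and C1-C10, drawn single on the left, gain double-bond character. C11-C4 and C10-C6, drawn double on the left, become ring bonds of the arene. On that ring the propyl chain on C5 stands next to the cyano group on C6, and the two cyano groups stand on neighbouring carbons. Every barrier here is an electronic energy at B3LYP-D3(BJ)/def2-SVP; barriers are heights above the reactant at its lowest located minimum; nothing was optimised in a solvent model: the gas-phase geometries are kept, and the energy in such a model is computed on them as they are. For this step the calculation gives a barrier of 28.1 kcal/mol in the gas phase and of 27.0 kcal/mol in a conductor-like polarizable continuum model of acetonitrile; that makes a shift of -1.1 kcal/mol. Across the 158 steps counted in this class, the shift of the barrier has -0.7 kcal/mol as its median and -1.2 kcal/mol to -0.1 kcal/mol as the span of eight in ten; this step is one of the counted; it lies within that span. Turning to a further step of this class, the barrier in the gas phase less 0.7 kcal/mol serves as the estimate of the one in the conductor-like model of acetonitrile; the margin that goes with the estimate is 0.6 kcal/mol, the farthest that the span runs from its median; the margin takes up the spread of the shift: how near a continuum model comes to a real solvent is another matter; at 0.6 kcal/mol the margin is over half of the median's 0.7 kcal/mol: the rule says which way the barrier shifts rather than how far. With this step's own numbers the rule reads 28.1 kcal/mol less 0.7 kcal/mol, or 27.4 kcal/mol; computed in the conductor-like model of acetonitrile, the barrier is 27.0 kcal/mol; the two lie 0.4 kcal/mol apart, inside the margin; without the 0.7 kcal/mol of the rule the gap is 1.1 kcal/mol.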